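In `[H]/N=[C:6](N)/[C:8](=N\[H])/[N:5]=[N:7]\C>>[H]/N=[C:6](N)/[N+:5](=[N:7]/C)/[C-:8]=N/[H]`, C6 carries an amino group and an imine group whose nitrogen bears one hydrogen, and its neighbour C8 carries a second imine group of the same kind. The remaining neighbour of C8 is N5, one end of an azo group whose other end, N7, bears a methyl group. This step is classed by the bonds that change in it: a carbon-nitrogen bond forms and a carbon-carbon bond breaks; the other members are steps that start from one molecule, taken from two public data sets and computed anew, that share this pattern. For the class it counts which bonds change and which of them share an atom, nothing else in the molecule; no member has more than 10 non-hydrogen atoms. The reactant holds no ring: C6, C8, N5 and N7 form an open chain, linked in that order. Each end of the C8-C6 bond is an imine carbon, doubly bonded to nitrogen. In the reactant N5 has two neighbours, C8 and N7, and C6 stands one atom away from it, across C8. The C8-C6 bond breaks and the new C6-N5 bond forms: C6, with its amino and imine groups, passes from C8 to the adjacent nitrogen N5. In the product N5 is drawn with three neighbours, C6, C8 and N7, and a formal positive charge. C8 is drawn with two neighbours, N5 and its imine nitrogen, and a formal negative charge, and these two charges stand on adjacent atoms. Both barriers are electronic energies in the gas phase, counted from the minimum at the reactant end of the path, on geometries from B3LYP-D3(BJ)/def2-SVP. From B3LYP/def2-SVP to B3LYP-D3(BJ)/def2-SVP this step's barrier goes from 62.8 kcal/mol to 63.6 kcal/mol: by +0.8 kcal/mol. For that change the class's median is -0.3 kcal/mol over 297 steps computed alike; eight of ten lie between -1.0 kcal/mol and +0.4 kcal/mol; this step lies over the upper end of that span. In the median the class hardly moves, by -0.3 kcal/mol: what matters is the allowance; for a next step of this class computed alike, add the class's median to its barrier at B3LYP/def2-SVP and allow 0.7 kcal/mol either way for the barrier at B3LYP-D3(BJ)/def2-SVP: of the steps counted, eight of ten or more bear that out. Taken as it is, this step's barrier at B3LYP/def2-SVP misses the one at B3LYP-D3(BJ)/def2-SVP by 0.8 kcal/mol; with the median added it reads 62.5 kcal/mol and misses by 1.1 kcal/mol: outside the allowance; here the barrier at B3LYP/def2-SVP taken as it is lies nearer than the sum. The 297 steps counted include this step. For steps much like this one the more reliable ωB97M-V/def2-TZVP puts the barrier about 5 kcal/mol higher than B3LYP-D3(BJ)/def2-SVP does, which would make it about 69 kcal/mol for this step.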